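Start with the drawing of the reactant, `C=[C:6]1[C:9](N)=[N:3]C=[C:5]1C`. It is a five-membered ring holding one nitrogen, N3. C9 carries an amino group and is doubly bonded to N3. Next to it sits C6, which bears a methylene group outside the ring. C5, the other neighbour of C6, carries a methyl group and is doubly bonded to the remaining ring carbon, the one that links back to N3.

The product is `C=[C:6]=[C:9](N)[N:3]1C=[C:5]1C`. Here N3 sits in a three-membered ring with C5 and that same linking carbon, and it still holds C9 as a substituent. Two events can be read straight off the pair of drawings. C6-C5 breaks, which opens the five-membered ring. C5-N3 forms, which closes the small one. In the same step C9-N3 drops to a single bond and C9-C6 rises to a double bond, so C6 ends up as the middle carbon of an allene. At the saddle point the reacting atoms C5, C6, C9 and N3 form a ring of four atoms.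

A carbon is handed from a carbon neighbour to a nitrogen across that small ring. How high is the climb, and how much does the number move when the level of theory is changed? A word on conventions comes before any energy: barriers are counted from the minimum at the reactant end of the path; unless something else is named they are given in electronic energy, in the gas phase, at B3LYP-D3(BJ)/def2-SVP. The saddle point and the minima on both sides were optimised at that level, and every other level is a single point on those structures.

The shifts come ahead of the barriers. As for the dispersion correction, at B3LYP-D3(BJ)/def2-SVP, in electronic energy, the D3(BJ) dispersion term moves the barrier, counted from the minimum at the reactant end of the path, by 0.6 kcal/mol, which counts as about the same. For the change of level, the calculation finds that going from B3LYP-D3(BJ)/def2-SVP to ωB97M-V/def2-TZVP//B3LYP-D3(BJ)/def2-SVP, in electronic energy in the gas phase, raises the barrier, counted from the minimum at the reactant end of the path, by 1.6 kcal/mol.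

Now the barriers themselves, level by level: on the geometries optimised at B3LYP-D3(BJ)/def2-SVP, the saddle point's and those of the minima on both sides, the barrier in electronic energy above the minimum at the reactant end of the path in the gas phase comes to 118.3 kcal/mol at B3LYP-D3(BJ)/def2-SVP, 117.6 kcal/mol at B3LYP/def2-SVP, 119.3 kcal/mol at M06-2X/def2-TZVP and 119.9 kcal/mol at ωB97M-V/def2-TZVP.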